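What could the forecaster see, and what not? It had the drawn reactant `C[C@H:6]([O:4][CH3:2])[CH:9]=[O:7]`, the two products `[O:4]=[CH2:2]` and `C/[CH:6]=[CH:9]/[OH:7]`, and the list of bonds that change. It had no length, no bond order and no energy from the calculation.

What do the structures alone say? H2 sits on the methoxy carbon C2 in the reactant and on the oxygen O7 in the product. C2-H2 breaks, O4-C6 breaks, and O7-H2 forms. C2-O4 rises to a double bond, C6-C9 rises to a double bond, and C9-O7 drops to a single bond. The reacting atoms H2, C2, O4, C6, C9 and O7 form a ring of six atoms at the transition state.

How high would the barrier be? The forecaster reasoned that six-centre hydrogen transfers in compounds of this kind have their own usual range of barriers. It thought that the functional and the small basis would pull the value toward the bottom of that range. The forecaster argued that O7 would take up a hydrogen readily, and that the methyl group on C6 would help the developing double bond.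

Where would the hydrogen stand? The forecaster expected H2 to sit roughly in the middle between C2 and O7. From that picture it guessed the length of C2-H2. O4-C6 was expected to be stretched substantially beyond its normal single-bond value.

What look would the transition state have? The forecaster judged that both breaking bonds would be advanced but that neither would be gone. It concluded that the character should be central.

The data set of Grambow, Pattanaik and Green reports no path followed down from this saddle point; it checked that the motion of the imaginary mode fits the bonds that change. The saddle point and the energies at B97-D3/def2-mSVP are the set's: electronic energies in the gas phase, each side as the set optimised it, the molecules of a side together as one complex. Ours, at B3LYP-D3(BJ)/def2-SVP on the set's geometries, are the bond orders (Wiberg, IAO basis), the IAO charges and any energy named at that level.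

What has to be known about the hydrogen is its distance to either neighbour. The optimised reactant has C2-H2 at 1.10 Å in the reactant. The saddle point shows C2-H2 at 1.36 Å at the transition state and O7-H2 at 1.23 Å. On the carbon side of the transfer: the forecast of 1.33 Å for C2-H2 was 0.03 Å too short, which counts as a hit.

The next question is the heavy-atom bond. It stands as O4-C6 at 1.42 Å in the reactant, and the saddle point has O4-C6 at 2.05 Å at the transition state. The forecast of 1.95 Å for O4-C6 was 0.10 Å too short, which counts as a hit.

Lengths do not say what share of each change is made; bond orders do. For the hydrogen: C2-H2 stands at 56% of its change in bond order, and O7-H2 stands at 57% of its change in bond order. For the ether bond, O4-C6 stands at 63% of its change in bond order. Over all three, the three forming and breaking bonds have made 59% of their change in bond order on average. As to the character of the saddle point, the blind forecast that the transition state would be central holds: this is a central transition state.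

What remains is the energy. The two sides differ by a reaction energy of 11.8 kcal/mol. The way back meets a reverse barrier above the products' complex that comes to 33.6 kcal/mol. In the forward direction the calculation finds a barrier above the reactant that comes to 45.4 kcal/mol. Against that number, the blind forecast of 47.0 kcal/mol for the barrier was 1.6 kcal/mol too high, which counts as a hit.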